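The case pairs a nitrile oxide, `C[C:8]#[N+:7][O-:9]`, with a disubstituted alkene, `COC[C:5](C(=O)OC)=[CH2:6]`. In the nitrile oxide a methyl group sits on C8, which is drawn with a triple bond to the positively charged N7, and N7 carries the negatively charged O9. The alkene is unsymmetrical as drawn: C6 is an unsubstituted methylene end, whereas C5 bears both a methyl ester group and a methoxymethyl group. The product, `COC[C@@:5]1(C(=O)OC)[O:9][N:7]=[C:8](C)[CH2:6]1`, is a ring of five atoms in which O9 is attached to the carbon that carries both substituents and the methylene carbon is attached to the methyl-bearing carbon.

Reading the two sides against each other gives the list of changes. C8-C6 forms and O9-C5 forms. C8-N7 drops to a double bond, and C6-C5 drops to a single bond. At the transition state the reacting atoms form a ring of five atoms, C8, N7, O9, C5 and C6, and the ester carbonyl group is s-cis to the reacting C6-C5 double bond.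

Three questions remain open after this reading. Where on the path does the transition state lie? How high is it? Do the two new bonds change at once, or one after the other?

Two conventions are needed for what comes next. Throughout, by bond order is meant the Wiberg bond order in the IAO basis. For the energies, the level is B3LYP-D3(BJ)/def2-SVP in the gas phase and the energies are given in electronic energy, unless something else is named; a barrier is counted from the complex of the two partners.

The path is taken from the reactant end, and the things to look at are the two gaps that have to close, the one between the two carbon atoms and the one between oxygen and the substituted carbon. In the calculation, at 2% of the stretch of the path in which the bonds change the electronic energy at B3LYP-D3(BJ)/def2-SVP in the gas phase is 9.3 kcal/mol above the complex of the two partners, with C8-C6 at 2.57 Å (bond order 0.06), O9-C5 at 2.62 Å (0.04).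

The next matter is the position of the top of the profile within this stretch. According to the computed path, the transition state lies at 29% of the stretch of the path in which the bonds change. Its height comes out as a 14.2 kcal/mol barrier in electronic energy above the complex of the two partners at B3LYP-D3(BJ)/def2-SVP in the gas phase. A single-point energy on the same geometry yields a 16.3 kcal/mol barrier in electronic energy above the complex of the two partners at ωB97M-V/def2-TZVP//B3LYP-D3(BJ)/def2-SVP in the gas phase.

Beyond the top, the same two contacts are again what to inspect, now on the product side of the profile, where the ring is closing. There, at 76% of the stretch of the path in which the bonds change the electronic energy at B3LYP-D3(BJ)/def2-SVP in the gas phase is 11.4 kcal/mol below the complex of the two partners, with C8-C6 at 1.57 Å (bond order 0.92), O9-C5 at 1.95 Å (0.60).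

What remains is the question of sequence, which concerns the whole stretch and is settled by following both bond orders along it. On this the computed path is explicit: along the path C8-C6 changes before O9-C5.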